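Student: Which bonds have to change when `CC[c:4]1[n:8][n:5](CC)[c:2](=O)[o:1]1>>CC[C:4]#[N+:8][N-:5]CC.O=[C:2]=[O:1]` is read from left to right?

Tutor: C4-O1 and N5-C2 are the two bonds that have to break. The step drawn here, read from left to right, is a loss of carbon dioxide from a 1,3,4-oxadiazol-2(3H)-one to a nitrile imine. Take the reactant first, `CC[c:4]1[n:8][n:5](CC)[c:2](=O)[o:1]1`. Its five-membered ring runs from O1 to C2, on to N5, N8 and C4, and back to O1. C2 is a carbonyl carbon, bonded to O1 and N5 in the ring and to an oxygen outside it. One ethyl group sits on C4 and a second sits on N5, and neither nitrogen carries a formal charge. The drawing has no bond that forms. Breaking the two ring bonds gives two separate molecules. One of them holds C2 and O1, and it is `O=[C:2]=[O:1]`: C2-O1 rises to a double bond, and C2 now has two double bonds to oxygen. The other is the open chain `CC[C:4]#[N+:8][N-:5]CC`, where C4-N8 rises to a triple bond. In this chain N8 has a formal positive charge and N5 a formal negative charge, and N5 is bonded to N8 and its ethyl group alone.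

Every structure stays as optimised in the gas phase; a solvent model changes the energy alone; the level is B3LYP-D3(BJ)/def2-SVP throughout, and the kind of energy is electronic; a barrier is counted from the reactant at its lowest located minimum. From a conductor-like polarizable continuum model of acetonitrile to the SMD (solvation model based on density) continuum model of acetonitrile this step's barrier goes from 48.7 kcal/mol to 49.4 kcal/mol; that makes a shift of +0.7 kcal/mol. In the class as counted, 111 steps, this change of model moves the barrier by +0.5 kcal/mol in the median; +0.2 kcal/mol to +0.8 kcal/mol covers eight of ten steps; this step, itself counted, lies within that span. As for a further step of this class, add 0.5 kcal/mol to the value in the conductor-like model of acetonitrile, and the result estimates that step's barrier in the SMD model of acetonitrile; the margin on that is 0.3 kcal/mol (so far does the span reach from its median); the margin tells how well the one model's barrier can stand in for the other's, nothing on either model's accuracy; the margin of this class is larger than half of its median shift (0.3 kcal/mol against 0.5 kcal/mol): in eight of ten counted steps the barrier shifts the same way, by +0.2 kcal/mol at one end and +0.8 kcal/mol at the other. Carried out on this step, the rule gives 48.7 kcal/mol plus 0.5 kcal/mol, that is 49.2 kcal/mol, and the calculation in the SMD model of acetonitrile has 49.4 kcal/mol, a distance of 0.2 kcal/mol, inside the margin; with nothing added the gap would be 0.7 kcal/mol.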